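`CC(C)[C:8]#[N+:6][O-:7].C/[CH:1]=[CH:3]/Cl>>CC(C)[C:8]1=[N:6][O:7][C@@H:3](Cl)[C@@H:1]1C`

`CC(C)[C:8]#[N+:6][O-:7].C/[CH:1]=[CH:3]/C>>CC(C)[C:8]1=[N:6][O:7][C@H:3](C)[C@H:1]1C`

As drawn, from left to right, either reaction is a 1,3-dipolar cycloaddition of a nitrile oxide to an alkene.

The same nitrile oxide enters both reactions: C8 carries an isopropyl group and is triple-bonded to N6, which bears a formal positive charge, and N6 is joined to O7, which bears a formal negative charge. Its partner in each case is an alkene drawn trans, with a methyl group on C1 and a double bond between C1 and C3. In both the chloro member and the methyl member, two bonds form: the new carbon-carbon bond C8-C1 and the new carbon-oxygen bond O7-C3. No bond breaks outright as drawn. C1-C3 drops to a single bond, and C8-N6 is drawn as a double bond in the product. The one group that differs sits on C3: a chlorine atom in the chloro member, whose alkene is `C/[CH:1]=[CH:3]/Cl`, and a methyl group in the methyl member, whose alkene is `C/[CH:1]=[CH:3]/C`. C3 is itself a reacting atom, one that takes on the new bond to O7. Each product is a ring of five atoms, C8, N6, O7, C3 and C1, with the isopropyl group on C8, the methyl group on C1 and the varied group on C3: `CC(C)C1=NO[C@@H](Cl)[C@@H]1C` for the chloro member and `CC(C)C1=NO[C@H](C)[C@H]1C` for the methyl member.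

No structure is optimised anew for the other kind of energy: geometries and harmonic frequencies are those of B3LYP-D3(BJ)/def2-SVP; a barrier means, for both members, the height above the separated molecules; all barriers here come from one level, B3LYP-D3(BJ)/def2-SVP, in the gas phase; which barrier is the lower is said only for gaps over 1.0 kcal/mol; for the free energies every molecule counts as an ideal gas at 1 atm and 298.15 K; two freely moving molecules have become one body at the saddle point, which trades translation and rotation for vibration, and the free energy counts this trade where the electronic energy does not.

In electronic energy the barrier is 10.6 kcal/mol for the chloro member and 10.0 kcal/mol for the methyl member, a gap of 0.6 kcal/mol: too close to call.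

For the chloro member the barrier in free energy is 23.9 kcal/mol, for the methyl member it is 22.8 kcal/mol: the two lie 1.1 kcal/mol apart, and the methyl member has the lower barrier.

The chloro member's barrier moves by +13.3 kcal/mol from electronic energy to free energy, the methyl member's by +12.8 kcal/mol; with its sign, as the methyl member's barrier less the chloro member's, the gap reads -0.6 kcal/mol and then -1.1 kcal/mol: a move of 0.5 kcal/mol.

Across 781 counted pairs of 884 reactions in this class, a gap moves by 0.4 kcal/mol in the median where a barrier moves by 13.0 kcal/mol (sizes alone), and by 0.8 kcal/mol or less in eight pairs of ten; of the 445 pairs whose gap is called in electronic energy, the order is kept in free energy by 367, turned round by none and too close to call for 78; this pair is one of those counted.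

As for a further pair of this class, the gap in electronic energy stands for the gap in free energy, give or take 0.8 kcal/mol in eight cases of ten; against a gap's 0.4 kcal/mol, a barrier's own median move is 13.0 kcal/mol: twice as much or more; these numbers are on the change of the kind of energy alone, not on how true the harmonic treatment is.

This pair's own move of the gap, 0.5 kcal/mol, lies within the 0.8 kcal/mol of eight in ten; and an order that cannot be called in electronic energy is called in free energy: the lower barrier is the methyl member's.

How often such an estimate holds was counted on some computed cases of the class; for further cases it may hold less often.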